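`CC[C:7]#[N+:1][CH2-:8].C/[CH:3]=[CH:5]/C=O`

Two bonds have to be made, C7-C3 and C8-C5, and the drawing of `CC[C:7]#[N+:1][CH2-:8].C/[CH:3]=[CH:5]/C=O>>CC[C:7]1=[N:1][CH2:8][C@H:5](C=O)[C@H:3]1C` marks no atom that parts from its neighbour. The step drawn here, read from left to right, is a 1,3-dipolar cycloaddition of a nitrile ylide to an alkene. The left-hand side holds two molecules. In the nitrile ylide `[CH2-:8][N+:1]#[C:7]CC`, a triple bond joins C7 to N1; N1 bears a positive formal charge, and the methylene end C8 bears a negative one. C7 carries an ethyl group. The alkene `C/[CH:3]=[CH:5]/C=O` is an unsaturated aldehyde, drawn with an E double bond between C3 and C5. C3 carries a methyl group, and C5 carries the aldehyde group. The right-hand side holds one molecule, `CC[C:7]1=[N:1][CH2:8][C@H:5](C=O)[C@H:3]1C`, which bears no formal charges. Its five-membered ring runs through C7, N1, C8, C5 and C3, with the two new bonds as two of its five sides. The C3-C5 bond drops to a single bond, and the link between C7 and N1, a triple bond in the ylide, is drawn as a double bond within the ring. The ethyl group on C7 therefore stands on a ring carbon of that double bond. C3 and C5 are stereocentres in the product, each with one hydrogen and with its configuration as drawn. Energies, geometries and harmonic frequencies alike come from B3LYP-D3(BJ)/def2-SVP, gas phase; the class is one in which two molecules become one; for both reaction energies the reactant side's energy is taken off the product side's: a difference between the separate, relaxed molecules of the two sides. A correction of +5.7 kcal/mol leads from this step's reaction energy of -66.4 kcal/mol in electronic energy to -60.7 kcal/mol with zero-point energy. Every vibration keeps some energy even at absolute zero, its zero-point energy; two molecules end as one, so free motion has turned into further vibrations, and the product side holds more zero-point energy. Across all classes, over 22,029 computed steps in which two molecules become one (none larger than 28 non-hydrogen atoms), the correction has a median of +4.5 kcal/mol, and four in five lie between +3.4 kcal/mol and +5.6 kcal/mol; without a class to go by, the estimate is the electronic reaction energy plus 4.5 kcal/mol, give or take 1.1 kcal/mol. That margin comes from the classes counted, most of them cycloadditions, and holds less often outside them. In this one class 262 steps are counted: median correction +6.1 kcal/mol, four fifths of them between +5.6 kcal/mol and +6.6 kcal/mol; the step told here stands inside that range. With the class known, add 6.1 kcal/mol to a further step's electronic reaction energy to get the one with zero-point energy, with a margin of 0.5 kcal/mol (how far that range reaches from its median); what the margin covers is the correction's spread, not the error of a reaction energy. For this step the count of molecules alone leads to -61.9 kcal/mol, the calculation to -60.7 kcal/mol: a gap of 1.2 kcal/mol, outside the count's margin of 1.1 kcal/mol. With the class's median instead, -66.4 kcal/mol plus 6.1 kcal/mol makes -60.3 kcal/mol, 0.4 kcal/mol away from the computed -60.7 kcal/mol, inside the class's margin of 0.5 kcal/mol; on this step the class's rule is the closer of the two. B3LYP-D3(BJ)/def2-SVP puts this step's electronic reaction energy too high: on the same geometries ωB97M-V/def2-TZVP gives -73.9 kcal/mol.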